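`CC(=O)OCc1ccc(-[c:4]2[n:2][n:8][n:1](C)[n:3]2)o1`

Student: When people quote "the barrier" for this step, which number do they mean?

Tutor: Let us begin with two bonds, C4-N2 and N1-N8, in the reaction as drawn: `CC(=O)OCc1ccc(-[c:4]2[n:2][n:8][n:1](C)[n:3]2)o1>>CC(=O)OCc1ccc([C:4]#[N+:3][N-:1]C)o1.[N:2]#[N:8]`. Both of them break, and no bond is drawn as newly formed. Read the left side slowly. The tetrazole ring is five-membered, with C4, N2, N8, N1 and N3 in it. The methyl group stands on N1, and the oxygen ring that carries the ester side chain stands on C4. On the right, N2 and N8 leave as a molecule of dinitrogen, while C4, N3 and N1 remain as a chain, with a positive formal charge on N3 and a negative one on N1. The step drawn here, read from left to right, is a loss of dinitrogen from a 2,5-disubstituted tetrazole to a nitrile imine.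

One saddle point lies between these two sides. How high is it? What becomes of that height when zero-point energy, enthalpy and free energy enter? From which point on the path does the count begin? Let us take these questions in turn, and keep each number tied to its own kind of energy.

We need one convention in place: barriers are counted from the reactant at its lowest located minimum; unless something else is named they are given in electronic energy, in the gas phase, at ωB97M-V/def2-TZVP//B3LYP-D3(BJ)/def2-SVP. On that footing the calculation gives a 51.5 kcal/mol barrier in electronic energy above the reactant at its lowest located minimum at ωB97M-V/def2-TZVP//B3LYP-D3(BJ)/def2-SVP in the gas phase. That is the bare electronic figure, and each further kind of energy starts from it.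

The vibrations come next. Zero-point energy is the vibrational energy that a molecule keeps even in its lowest vibrational state. Going from electronic energy to electronic energy with zero-point energy at B3LYP-D3(BJ)/def2-SVP in the gas phase lowers the barrier, counted from the reactant at its lowest located minimum, by 3.7 kcal/mol. The saddle point then stands at a 47.8 kcal/mol barrier in electronic energy with zero-point energy above the reactant at its lowest located minimum at ωB97M-V/def2-TZVP//B3LYP-D3(BJ)/def2-SVP in the gas phase.

Enthalpy is the next kind to look at. Going from electronic energy to enthalpy at B3LYP-D3(BJ)/def2-SVP in the gas phase lowers the barrier, counted from the reactant at its lowest located minimum, by 3.1 kcal/mol. The enthalpy count comes to a 48.4 kcal/mol barrier in enthalpy above the reactant at its lowest located minimum at ωB97M-V/def2-TZVP//B3LYP-D3(BJ)/def2-SVP in the gas phase.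

Going from electronic energy to free energy (harmonic, 1 atm) at B3LYP-D3(BJ)/def2-SVP in the gas phase lowers the barrier, counted from the reactant at its lowest located minimum, by 4.5 kcal/mol. The free-energy count stands at a 47.0 kcal/mol barrier in free energy (harmonic, 1 atm) above the reactant at its lowest located minimum at ωB97M-V/def2-TZVP//B3LYP-D3(BJ)/def2-SVP in the gas phase. The treatment of low modes is the next choice, and here the count is a 47.1 kcal/mol barrier in free energy (low modes after Grimme, 1 atm) above the reactant at its lowest located minimum at ωB97M-V/def2-TZVP//B3LYP-D3(BJ)/def2-SVP in the gas phase. The standard state comes at the end of this list: the calculation places a 47.0 kcal/mol barrier in free energy (harmonic, 1 M) above the reactant at its lowest located minimum at ωB97M-V/def2-TZVP//B3LYP-D3(BJ)/def2-SVP in the gas phase, and beside it a 47.1 kcal/mol barrier in free energy (low modes after Grimme, 1 M) above the reactant at its lowest located minimum at ωB97M-V/def2-TZVP//B3LYP-D3(BJ)/def2-SVP in the gas phase.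

Then there is the zero itself. Every figure so far starts from the reactant at its lowest located minimum. A second starting point is the minimum at the reactant end of the path. From that zero, the saddle point stands at a 51.5 kcal/mol barrier in electronic energy above the minimum at the reactant end of the path at ωB97M-V/def2-TZVP//B3LYP-D3(BJ)/def2-SVP in the gas phase.

Where does the step lead? The path has a reaction energy in electronic energy between the minima at the two ends of the path at B3LYP-D3(BJ)/def2-SVP in the gas phase that comes to 21.7 kcal/mol. The step shows a reaction energy in electronic energy between the minima at the two ends of the path at ωB97M-V/def2-TZVP//B3LYP-D3(BJ)/def2-SVP in the gas phase that comes to 23.9 kcal/mol.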